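Take `CO[C:7]([CH:6]=[CH2:4])=[CH2:2].[CH2:8]=[S:3]>>CO[C:7]1=[CH:6][CH2:4][CH2:8][S:3][CH2:2]1` and name the bonds that have to be made: C4-C8 forms and C2-S3 forms. Nothing in the drawing breaks outright, but look at the double bonds. C8-S3 drops to a single bond, and so do C4-C6 and C7-C2, while C6-C7 rises to a double bond. Now count the ring in the product: C2, S3, C8, C4, C6 and C7 make six atoms, and the methoxy group stays on C7. What kind of step do you have in front of you? The step drawn here, read from left to right, is a hetero-Diels-Alder reaction of a diene with a thiocarbonyl compound.

The saddle point and the minima on both sides were optimised at B3LYP-D3(BJ)/def2-SVP in gas phase, and every other level you meet today is a single point on those structures. That leaves two open questions. How high is the barrier at the level of the geometry? And how far does the number differ from level to level?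

Before any number, one convention: energies are given in electronic energy at B3LYP-D3(BJ)/def2-SVP in the gas phase and a barrier is counted from the separated molecules, unless something else is named. Start with the geometry's own level. From the two reactants, the calculation gives a barrier of 2.4 kcal/mol at B3LYP-D3(BJ)/def2-SVP in the gas phase, in electronic energy, above the separated molecules. The product stands at a reaction energy of -46.1 kcal/mol at B3LYP-D3(BJ)/def2-SVP in the gas phase, in electronic energy, between the separate, relaxed molecules of the two sides.

What is the dispersion term's part in that barrier? At B3LYP-D3(BJ)/def2-SVP, in electronic energy, the D3(BJ) dispersion term lowers the barrier, counted from the separated molecules, by 7.4 kcal/mol.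

Now take that term away, keep the basis set, and you stand at B3LYP/def2-SVP. Here you find a barrier of 9.8 kcal/mol at B3LYP/def2-SVP//B3LYP-D3(BJ)/def2-SVP in the gas phase, in electronic energy, above the separated molecules. The two sides are separated by a reaction energy of -39.8 kcal/mol at B3LYP/def2-SVP//B3LYP-D3(BJ)/def2-SVP in the gas phase, in electronic energy, between the separate, relaxed molecules of the two sides.

Next, change the basis set and you have B3LYP/6-31G(d). The step now comes with a barrier of 8.7 kcal/mol at B3LYP/6-31G(d)//B3LYP-D3(BJ)/def2-SVP in the gas phase, in electronic energy, above the separated molecules. Its overall balance is a reaction energy of -40.1 kcal/mol at B3LYP/6-31G(d)//B3LYP-D3(BJ)/def2-SVP in the gas phase, in electronic energy, between the separate, relaxed molecules of the two sides. And the shift? Going from B3LYP-D3(BJ)/def2-SVP to B3LYP/6-31G(d)//B3LYP-D3(BJ)/def2-SVP, in electronic energy in the gas phase, raises the barrier, counted from the separated molecules, by 6.3 kcal/mol.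

Then turn to another functional, M06-2X/6-311+G(d,p), which has its own basis set as well. What do you get for the barrier? You get a barrier of 6.4 kcal/mol at M06-2X/6-311+G(d,p)//B3LYP-D3(BJ)/def2-SVP in the gas phase, in electronic energy, above the separated molecules. For the whole step, you get a reaction energy of -47.3 kcal/mol at M06-2X/6-311+G(d,p)//B3LYP-D3(BJ)/def2-SVP in the gas phase, in electronic energy, between the separate, relaxed molecules of the two sides. The shift once more: going from B3LYP-D3(BJ)/def2-SVP to M06-2X/6-311+G(d,p)//B3LYP-D3(BJ)/def2-SVP, in electronic energy in the gas phase, raises the barrier, counted from the separated molecules, by 4.0 kcal/mol.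

One level remains, ωB97M-V/def2-TZVP. The saddle point stands at a barrier of 8.8 kcal/mol at ωB97M-V/def2-TZVP//B3LYP-D3(BJ)/def2-SVP in the gas phase, in electronic energy, above the separated molecules. The product side comes in at a reaction energy of -47.4 kcal/mol at ωB97M-V/def2-TZVP//B3LYP-D3(BJ)/def2-SVP in the gas phase, in electronic energy, between the separate, relaxed molecules of the two sides. And the shift for this last case? Going from B3LYP-D3(BJ)/def2-SVP to ωB97M-V/def2-TZVP//B3LYP-D3(BJ)/def2-SVP, in electronic energy in the gas phase, raises the barrier, counted from the separated molecules, by 6.4 kcal/mol.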